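`C[C:8](=[CH2:5])[N-:2][N+:3]#[C:4]c1ccc(Cl)cc1`

Notes to self on what "the barrier" means for this one.

A para-chlorophenyl ring sits on C4, the carbon at the end of the triple bond to N3. N3 carries the formal positive charge and N2, next to it, the formal negative charge. N2 is bonded to C8, which bears a methyl group and is double-bonded to the methylene end, C5.

Written out, the step is `C[C:8](=[CH2:5])[N-:2][N+:3]#[C:4]c1ccc(Cl)cc1>>C[C:8]1=[N:2][N:3]=[C:4](c2ccc(Cl)cc2)[CH2:5]1`.

As drawn, from left to right, this step is a 1,5-electrocyclisation of an N-vinyl nitrile imine.

One bond forms, C4-C5, and it closes a five-membered ring of C4, C5, C8, N2 and N3. C8-C5 drops to a single bond and N2-C8 rises to a double bond. C4-N3 is drawn triple on the left and double on the right.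

So how high is the barrier to this closure? Which kind of energy stands behind the number I write down? And where does the count start?

Convention for these notes: unless the sentence names something else, read every energy as electronic energy at ωB97M-V/def2-TZVP on geometries from B3LYP-D3(BJ)/def2-SVP in the gas phase and every barrier as measured from the reactant at its lowest located minimum.

On that footing, the step has a 13.2 kcal/mol barrier in electronic energy above the reactant at its lowest located minimum at ωB97M-V/def2-TZVP//B3LYP-D3(BJ)/def2-SVP in the gas phase.

Zero-point energy comes next, and with it the calculation has a 12.5 kcal/mol barrier in electronic energy with zero-point energy above the reactant at its lowest located minimum at ωB97M-V/def2-TZVP//B3LYP-D3(BJ)/def2-SVP in the gas phase. As a shift, at B3LYP-D3(BJ)/def2-SVP in the gas phase, electronic energy with zero-point energy in place of electronic energy moves the barrier, counted from the reactant at its lowest located minimum, by 0.7 kcal/mol: the two values count as about the same.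

Enthalpy is the next kind, and it comes to an 11.9 kcal/mol barrier in enthalpy above the reactant at its lowest located minimum at ωB97M-V/def2-TZVP//B3LYP-D3(BJ)/def2-SVP in the gas phase. Put as a shift, at B3LYP-D3(BJ)/def2-SVP in the gas phase, enthalpy in place of electronic energy lowers the barrier, counted from the reactant at its lowest located minimum, by 1.3 kcal/mol.

Two further choices come in now: the treatment of the low modes and the standard state. The standard state of a dissolved species is the reference concentration at which that species is taken to be present.

The harmonic treatment comes to a 14.0 kcal/mol barrier in free energy (harmonic, 1 atm) above the reactant at its lowest located minimum at ωB97M-V/def2-TZVP//B3LYP-D3(BJ)/def2-SVP in the gas phase. Its molar counterpart is a 14.0 kcal/mol barrier in free energy (harmonic, 1 M) above the reactant at its lowest located minimum at ωB97M-V/def2-TZVP//B3LYP-D3(BJ)/def2-SVP in the gas phase.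

Treating the low modes after Grimme gives a 13.4 kcal/mol barrier in free energy (low modes after Grimme, 1 atm) above the reactant at its lowest located minimum at ωB97M-V/def2-TZVP//B3LYP-D3(BJ)/def2-SVP in the gas phase. The molar version of that one is a 13.4 kcal/mol barrier in free energy (low modes after Grimme, 1 M) above the reactant at its lowest located minimum at ωB97M-V/def2-TZVP//B3LYP-D3(BJ)/def2-SVP in the gas phase.

Now the starting point of the count. This step has one reactant molecule and no partner. Every barrier so far stands on the reactant at its lowest located minimum. The minimum at the reactant end of the path is a second starting point, and from there the step has a 13.2 kcal/mol barrier in electronic energy above the minimum at the reactant end of the path at ωB97M-V/def2-TZVP//B3LYP-D3(BJ)/def2-SVP in the gas phase.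

The step ends with a -52.3 kcal/mol reaction energy in electronic energy between the minima at the two ends of the path at ωB97M-V/def2-TZVP//B3LYP-D3(BJ)/def2-SVP in the gas phase.

The path also carries a -40.8 kcal/mol reaction energy in electronic energy between the minima at the two ends of the path at B3LYP-D3(BJ)/def2-SVP in the gas phase.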